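Start with what sits around the reacting atoms in `O=C(N)c1c(c(C(N(c2ccc(F)c(C)[c:6]2)C[CH:9]=[CH2:7])=O)sc1N)C>>[CH2:7][C@H:9]1CN(C(c2sc(c(C(N)=O)c2C)N)=O)c2ccc(F)c([c:6]12)C`. C6 is the open carbon of the aryl ring. Its two ring neighbours are the carbon that bears the amide nitrogen and the carbon that bears a methyl group, and fluorine sits on the ring carbon next to that methyl-bearing carbon. The same nitrogen carries the allyl group and the carbonyl of the thiophene amide. In the allyl group, C9 is the inner carbon of the double bond, joined to the methylene on nitrogen, and C7 is the terminal methylene. In kind, the step is a five-membered ring closure by an aryl radical on an allyl group. C9-C6 forms, and C7-C9 becomes single. In the product, C7 is the open carbon, a methylene outside the new ring.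

Two questions come out of that. How far apart do C6 and C9 stand at the saddle point, and how much has the double bond stretched there? For the double bond, the calculation returns a C7-C9 separation of 1.32 Å at the path's start. The optimised saddle-point geometry has C9-C6 at 2.30 Å in the transition structure, alongside C7-C9 at 1.35 Å in the transition state. The ring-closed structure has C9-C6 of length 1.52 Å at the path's end and C7-C9 at 1.48 Å in the path's last minimum.

How high is the climb? On energies, the scale is gas-phase electronic energy, from the minimum on the reactant side. The neural network potential OrbMol v2 produced the energies and coordinates. The computation gives a barrier of 2.1 kcal/mol. A single initial conformer underlies the barrier.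

And where does the step finish? The ring closure comes with a -34.4 kcal/mol reaction energy from one end of the path to the other. The potential was built to copy ωB97M-V in def2-TZVPD.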